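The question asks which bonds change in `c1(-c2cc(C)ccc2)nc(sc1-c1nc2ccc[n:9]c2cc1)N.[CH3:5][Cl:1]>>c1(-c2sc(N)nc2-c2cccc(C)c2)nc2ccc[n+:9](c2cc1)[CH3:5].[Cl-:1]`, what the transition state looks like and how high the barrier is.

N9 is a ring nitrogen in a fused pair of six-membered rings. As drawn, it carries no substituent and is bonded to two ring carbons: a ring-fusion carbon and a carbon bearing a hydrogen. The fused system holds a second ring nitrogen in its other ring, and that other ring also carries the five-membered ring containing sulfur, with its amino group and its methylphenyl group. The reacting carbon C5 is a methyl carbon: three hydrogens and Cl1 sit on it.

Comparing the two sides of the reaction, N9-C5 forms and C5-Cl1 breaks. In the product, N9 bears a formal positive charge and Cl1 stands alone as chloride, with a formal negative charge. The change drawn is a substitution of halide by a pyridine-type nitrogen.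

How long are the two bonds at the transition state, set beside the reactant and the product? The computed structures have C5-Cl1 of length 1.79 Å at the reactant end of the path and C5-Cl1 measuring 2.35 Å at the saddle point. On the nitrogen side, they show N9-C5 of length 1.89 Å at the saddle and N9-C5 measuring 1.47 Å at the path's product end.

A word on the measures used next: the charges and the Wiberg bond orders were taken from GFN2-xTB. How far has each bond changed at the transition state? The calculation arrives at an N9-C5 bond order of 0.45 in the transition structure beside a C5-Cl1 bond order of 0.46.

Which partner gives electrons to the other? The substrate has given up charge at the saddle point, and the chloromethane has taken up charge at the saddle point.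

What is the barrier? OrbMol v2 (a neural network potential) yielded both energies and geometries. Here, the zero is the partners' complex, in gas-phase electronic energy, where nothing else is named. The calculation gives this step a barrier of 34.1 kcal/mol. The path started from a single starting conformer. The potential imitates ωB97M-V/def2-TZVPD.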